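`Cl[C:7]#[N+:1][O-:5].C[C:3](C(F)(F)F)=[O:2]`

Ring first. Five reacting atoms make up the ring in which the bonds change: C7, N1 and O5 from one partner, C3 and O2 from the other. Going round it: C7 to N1, N1 to O5, O5 to C3, C3 to O2, O2 back to C7.

The reaction as drawn: `Cl[C:7]#[N+:1][O-:5].C[C:3](C(F)(F)F)=[O:2]>>C[C@@:3]1(C(F)(F)F)[O:5][N:1]=[C:7](Cl)[O:2]1`. The step drawn here, read from left to right, is a 1,3-dipolar cycloaddition of a nitrile oxide to a carbonyl group.

In `[O-:5][N+:1]#[C:7]Cl` a chlorine stands on C7, C7 is joined to N1 by a triple bond, N1 carries the formal plus charge and O5 the formal minus charge. In `C[C:3](=[O:2])C(F)(F)F` C3 carries a methyl group and a trifluoromethyl group and is joined to O2 by a double bond. Two bonds form, C7-O2 and O5-C3. O2-C3 drops to a single bond. C7-N1 is drawn triple on the left and double on the right.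

In `C[C@@:3]1(C(F)(F)F)[O:5][N:1]=[C:7](Cl)[O:2]1` the formal charges are gone and the five atoms stand in one ring, with N1 and C7 joined by a double bond, the chlorine still on C7, and the methyl and trifluoromethyl groups still on C3. O5 ends up bonded to both N1 and C3, and O2 to both C7 and C3, so C3 carries two ring oxygens.

For these notes, unless something else is named, an energy here is an electronic energy at B3LYP-D3(BJ)/def2-SVP in the gas phase, and a barrier is counted from the complex of the two partners. Also, the bond orders are of Wiberg's kind, in the IAO basis.

Now the path, from the reactant end. Where does the transition state lie? The transition state comes at 38% of the stretch of the path in which the bonds change. How high does it stand? The climb comes out as a barrier of 12.3 kcal/mol in electronic energy above the complex of the two partners at B3LYP-D3(BJ)/def2-SVP in the gas phase. Beside it stands a barrier of 13.0 kcal/mol in electronic energy above the complex of the two partners at ωB97M-V/def2-TZVP//B3LYP-D3(BJ)/def2-SVP in the gas phase. How far have the two forming bonds come there? The two forming bonds have made 27% of their change in bond order at the transition state, on average: by that measure (under 40% early, over 60% late) it is early; where it lies on the way, in per cent of the stretch, is another measure. Along the path the bonds change in one stage.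

Look at C7-O2 and O5-C3 now: at 48% of the stretch of the path in which the bonds change the electronic energy at B3LYP-D3(BJ)/def2-SVP in the gas phase is 11.1 kcal/mol above the complex of the two partners, with C7-O2 at 1.91 Å (bond order 0.39), O5-C3 at 2.02 Å (0.39). Then the same two bonds again: at 95% of that stretch the energy is -25.0 kcal/mol, with C7-O2 at 1.42 Å (bond order 0.97), O5-C3 at 1.57 Å (0.84).

The point at 95% of that stretch is not the path's end: its energy stands 9.2 kcal/mol above the minimum at the product end of the path. The step has a -34.2 kcal/mol reaction energy in electronic energy between the minima at the two ends of the path at B3LYP-D3(BJ)/def2-SVP in the gas phase. With the geometries unchanged, a better level, ωB97M-V/def2-TZVP, gives this step a reaction energy of -43.5 kcal/mol.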